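`C/[N:5]=[CH:3]/[CH-:8][N+:7]#[C:6]c1ccc(C(F)(F)F)cc1`

One bond has to be made, C6-N5, and the drawing marks none that breaks: `C/[N:5]=[CH:3]/[CH-:8][N+:7]#[C:6]c1ccc(C(F)(F)F)cc1>>C[n:5]1[cH:3][cH:8][n:7][c:6]1-c1ccc(C(F)(F)F)cc1`. As drawn, from left to right, this step is a ring closure of a C-imidoyl nitrile ylide to an imidazole. Read from the left, the chain runs from N5, which carries the methyl group, through C3 and C8 to N7 and on to C6, which carries the ring with the trifluoromethyl group. C8 bears the formal negative charge and N7 the formal positive charge. N5 and C6 stand at the two ends of this chain, so joining them closes a ring. The product holds a five-membered ring. Other bonds of the chain are redrawn in the same step. C3-N5 drops to a single bond. C8-C3 rises to a double bond. C6-N7, triple as drawn on the left, stands as a double bond in the ring on the right.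

How high is the barrier to this closure? From which point is it counted, and does its value depend on that point? How far does the number move when the geometries stay and the level of theory changes, and how far when a continuum solvent is put around the molecule?

Any answer rests on a stated convention, and here unless something else is named, barriers are counted from the reactant at its lowest located minimum and given in electronic energy, in the gas phase, at ωB97M-V/def2-TZVP//B3LYP-D3(BJ)/def2-SVP. The closure of C6-N5 faces a 2.2 kcal/mol barrier above the reactant at its lowest located minimum, in electronic energy at ωB97M-V/def2-TZVP//B3LYP-D3(BJ)/def2-SVP in the gas phase. The reactant is one molecule, and this step has no separated partners to count from. The path also has a minimum at its reactant end, a starting point of its own. On this second count, the closure shows a 2.2 kcal/mol barrier above the minimum at the reactant end of the path, in electronic energy at ωB97M-V/def2-TZVP//B3LYP-D3(BJ)/def2-SVP in the gas phase.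

The next question concerns the level of theory. With the saddle point and the minima on both sides kept as optimised at B3LYP-D3(BJ)/def2-SVP, the barrier in electronic energy above the reactant at its lowest located minimum in the gas phase comes to 1.6 kcal/mol at B3LYP-D3(BJ)/def2-SVP, 2.0 kcal/mol at M06-2X/6-311+G(d,p), 2.1 kcal/mol at M06-2X/6-31G(d), 2.5 kcal/mol at ωB97X-D/6-311+G(d,p) and 2.2 kcal/mol at ωB97M-V/def2-TZVP. Each value can then be set against the level at which the geometries were optimised. In this comparison, from B3LYP-D3(BJ)/def2-SVP to M06-2X/6-311+G(d,p)//B3LYP-D3(BJ)/def2-SVP the barrier, counted from the reactant at its lowest located minimum, moves by 0.4 kcal/mol: the two values count as about the same; both barriers are in electronic energy in the gas phase. Likewise, from B3LYP-D3(BJ)/def2-SVP to M06-2X/6-31G(d)//B3LYP-D3(BJ)/def2-SVP the barrier, counted from the reactant at its lowest located minimum, moves by 0.5 kcal/mol: the two values count as about the same; both barriers are in electronic energy in the gas phase. Next, from B3LYP-D3(BJ)/def2-SVP to ωB97X-D/6-311+G(d,p)//B3LYP-D3(BJ)/def2-SVP the barrier, counted from the reactant at its lowest located minimum, moves by 0.9 kcal/mol: the two values count as about the same; both barriers are in electronic energy in the gas phase.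

The medium comes last. Two solvents appear in the calculation, each in two continuum models. For the first solvent, the barrier, counted from the reactant at its lowest located minimum, moves by 0.4 kcal/mol on the way from the gas phase into a conductor-like polarizable continuum model of toluene, at B3LYP-D3(BJ)/def2-SVP, in electronic energy: the two values count as about the same. With its second model, the barrier, counted from the reactant at its lowest located minimum, moves by 0.4 kcal/mol on the way from the gas phase into the SMD (solvation model based on density) continuum model of toluene, at B3LYP-D3(BJ)/def2-SVP, in electronic energy: the two values count as about the same. For the other solvent, the barrier, counted from the reactant at its lowest located minimum, moves by 0.7 kcal/mol on the way from the gas phase into a conductor-like polarizable continuum model of acetonitrile, at B3LYP-D3(BJ)/def2-SVP, in electronic energy: the two values count as about the same. With its second model, the barrier, counted from the reactant at its lowest located minimum, moves by 0.8 kcal/mol on the way from the gas phase into the SMD (solvation model based on density) continuum model of acetonitrile, at B3LYP-D3(BJ)/def2-SVP, in electronic energy: the two values count as about the same.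

Where does the step lead once C6-N5 has closed? The closure has a reaction energy that comes to -58.7 kcal/mol between the minima at the two ends of the path, in electronic energy at B3LYP-D3(BJ)/def2-SVP in the gas phase. The step has a reaction energy that comes to -66.6 kcal/mol between the minima at the two ends of the path, in electronic energy at ωB97M-V/def2-TZVP//B3LYP-D3(BJ)/def2-SVP in the gas phase.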